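One group separates the two azides: the methylsulfonyl group of `CS(=O)(=O)N=[N+]=[N-]` stands where the cyanomethyl group of `N#CCN=[N+]=[N-]` stands, and the alkyne `CC#Cc1ccco1` is the same in both. Drawn for the methylsulfonyl member, the reaction is `CS(=O)(=O)[N:6]=[N+:5]=[N-:2].C[C:7]#[C:8]c1ccco1>>CS(=O)(=O)[n:6]1[n:5][n:2][c:7](C)[c:8]1-c1ccco1`. Two bonds form, N6-C8 and N2-C7. The product `C[c:7]1[n:2][n:5][n:6](S(C)(=O)=O)[c:8]1-c1ccco1` holds a five-membered ring of three nitrogens and two carbons. C8 carries the furan ring and C7 the methyl group. The group that varies sits directly on N6, an atom that gains a bond; N5 lies between it and N2, the other nitrogen that gains one.

Before any claim about this group, three things have to be known. What does the exchange do to the barrier? Does the N6-C8 distance at the transition state differ between the members? Does N2-C7, at the other end of the azide, differ too?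

The barrier comes first. For the energies, unless the sentence names something else, read every energy as electronic energy at ωB97M-V/def2-TZVP on geometries from B3LYP-D3(BJ)/def2-SVP in the gas phase and every barrier as measured from the separated molecules. In the calculation, from the cyanomethyl member to the methylsulfonyl member the barrier in electronic energy above the separated molecules at ωB97M-V/def2-TZVP//B3LYP-D3(BJ)/def2-SVP in the gas phase goes up by 2.0 kcal/mol, from 18.4 kcal/mol to 20.4 kcal/mol.

That gives the size of the effect and says nothing about its place in the structure. The transition states have to be examined bond by bond, beginning with the bond at the varied atom. In the optimised structures, N6-C8 at the transition state of the methylsulfonyl member, 2.32 Å, is longer than that bond at the transition state of the cyanomethyl member, 2.27 Å. Does the other forming bond answer in the same way, or in its own way? Here, N2-C7 at the transition state of the methylsulfonyl member, 2.06 Å, is shorter than that bond at the transition state of the cyanomethyl member, 2.13 Å.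

Within one structure, how do the two new bonds compare? In the cyanomethyl member, N6-C8 at the transition state of the cyanomethyl member, 2.27 Å, is longer than N2-C7, 2.13 Å. In the methylsulfonyl member, N2-C7 at the transition state of the methylsulfonyl member, 2.06 Å, is shorter than N6-C8, 2.32 Å.

A length gives a position and leaves open the progress of each bond from its starting point, and that has to be asked separately. Here, bond orders are Wiberg bond orders in the IAO basis, at B3LYP-D3(BJ)/def2-SVP. How far has each bond come in the cyanomethyl member? N2-C7 and N6-C8 are about equally far along at the transition state of the cyanomethyl member. And between the members? The two members are about the same in the share of its change in bond order that N6-C8 has made and the share of its change in bond order that N2-C7 has made, all at the transition state. Where on the path does the saddle point stand? The transition state is early in both members.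

Where does the step end once the ring has closed? In the calculation, the reaction energy in electronic energy between the separate, relaxed molecules of the two sides at ωB97M-V/def2-TZVP//B3LYP-D3(BJ)/def2-SVP in the gas phase for the cyanomethyl member, -73.9 kcal/mol, is lower than that for the methylsulfonyl member, -63.0 kcal/mol.

How does the pair look when the energies come from the geometry calculation itself? Here, the barrier in electronic energy above the separated molecules at B3LYP-D3(BJ)/def2-SVP in the gas phase for the cyanomethyl member, 12.1 kcal/mol, and that for the methylsulfonyl member, 13.1 kcal/mol, are about the same.

And the bond lengths at the transition state, how do they go with the barrier in this pair?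

In this pair the lower barrier in electronic energy above the separated molecules at ωB97M-V/def2-TZVP//B3LYP-D3(BJ)/def2-SVP in the gas phase goes with the longer N2-C7 distance at the transition state.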